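Student: What does this ring do when it gives off carbon monoxide, and how much margin do I keep on the barrier of a further step of the same class?

Tutor: Let us take the drawing as it stands, `COc1ccc([C:6]2=[C:2](Cl)[C:8](=O)[C:4](=[O:7])[N:9]2C)cc1>>COc1ccc(/[C:6]([C:2](Cl)=[C:8]=O)=[N:9]\C)cc1.[C-:4]#[O+:7]`, and read off what sits at the reacting atoms. As drawn, from left to right, this step is a loss of carbon monoxide from a pyrrole-2,3-dione to an imidoylketene. The reactant has a five-membered ring of four carbons and one nitrogen, running N9, C4, C8, C2, C6 and closing from C6 to N9. N9 bears a methyl group and stands between C4 and C6. C4 is a carbonyl carbon with O7 on it. Its ring neighbour C8 is a second carbonyl carbon, so two carbonyl groups stand on neighbouring ring atoms. C2 bears the chlorine atom, and a double bond joins it to C6. C6 bears the para-methoxyphenyl group.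

Two bonds break, N9-C4 and C4-C8, and C4 is the atom they share. The C4-O7 bond rises to a triple bond, and these two atoms make up the carbon monoxide, drawn with a formal negative charge on C4 and a formal positive charge on O7. The other product is an open chain. N9-C6 rises to a double bond, and N9 now bears only C6 and the methyl group. C2-C6 drops to a single bond. C8-C2 rises to a double bond, and C8 now stands between two double bonds, one to C2 and one to its own oxygen.

One level throughout, B3LYP-D3(BJ)/def2-SVP, geometries and harmonic frequencies included; 298.15 K, an ideal gas at 1 atm; in this class one molecule passes through the saddle point; each barrier is taken from the reactant at its lowest located minimum. Zero-point energy, thermal enthalpy and entropy all change on the way up; the first two changes, and minus the temperature times the third, make the electronic barrier a free energy of activation. -5.1 kcal/mol: that is the correction of this step, whose barrier is 51.6 kcal/mol in electronic energy and 46.5 kcal/mol in free energy. Counted over 220 of the class's steps, the correction has a median of -4.9 kcal/mol; the middle four fifths reach from -5.5 kcal/mol to -4.2 kcal/mol; the step told here lies inside that range. To estimate a further step of this class, take 4.9 kcal/mol off its electronic barrier and expect to be within 0.7 kcal/mol, as for at least four in five counted steps. On this step the rule predicts 46.7 kcal/mol, the calculation finds 46.5 kcal/mol, 0.2 kcal/mol away, inside the margin.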